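Begin with the ring of six atoms in which the bonds change, and read it from the step as drawn: `CO[B:4](OC)[CH2:3][CH:5]=[CH2:7].FC[CH:8]=[O:1]>>CO[B:4](OC)[O:1][C@@H:8](CF)[CH2:7][CH:5]=[CH2:3]`. The step drawn here, read from left to right, is an allylboration of an aldehyde. What do you have on the left? One molecule is dimethyl allylboronate: boron B4 carries two methoxy groups and an allyl chain, attached through its methylene carbon C3, with C5 in the middle and the terminal carbon C7 double-bonded to C5. The other is fluoroacetaldehyde, whose carbonyl carbon C8 is double-bonded to O1 and carries a fluoromethyl group. Four atoms of the ring come from the boron molecule, B4, C3, C5 and C7, and two from the aldehyde, C8 and O1. What do you have on the right? One molecule, a borate ester, in which O1 links B4 to C8. The product is drawn with one configuration at the new stereocentre C8, and the chain on C8 ends in the alkene of C5 and C3. Which bonds are new? Two: C7-C8 forms, at the end of the allyl chain opposite C3, and B4-O1 forms, joining boron to the carbonyl oxygen. Which bond is gone? C3-B4 breaks. Three further bonds change their drawn order: C5-C3 rises to a double bond, C7-C5 drops to a single bond, and O1-C8 drops to a single bond.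

A single level serves throughout, B3LYP-D3(BJ)/def2-SVP in the gas phase, for geometries and harmonic frequencies too; throughout this class two molecules become one; for both reaction energies the reactant side's energy is taken off the product side's: a difference between the separate, relaxed molecules of the two sides; each species counts as an ideal gas at 1 atm, 298.15 K. The correction of this step is +16.9 kcal/mol: its reaction energy is -49.2 kcal/mol in electronic energy and -32.3 kcal/mol in free energy. By itself the entropy term is +13.2 kcal/mol: of two molecules' translation and rotation only one molecule's is left in the product; the rest of the correction, +3.7 kcal/mol, is zero-point energy and thermal enthalpy. Over all 22,021 computed steps in which two molecules become one, whatever their class, none larger than 28 non-hydrogen atoms, +18.1 kcal/mol is the median correction, and from +16.1 kcal/mol to +19.7 kcal/mol lie four in five; for a step whose class is not counted, that gives: electronic reaction energy plus 18.1 kcal/mol, margin 2.0 kcal/mol. That count is mostly of cycloadditions, though, and a whole class of any kind can lie outside its margin, often at about 15 kcal/mol. +16.9 kcal/mol is the median correction of 98 counted steps of this one class; four in five of them lie from +15.9 kcal/mol to +18.5 kcal/mol; this step lies inside that range. The finer rule puts the reaction energy in free energy of a further step of the class at its electronic reaction energy plus 16.9 kcal/mol, margin 1.6 kcal/mol, that range's farthest reach from its median; the two margins come from how far the corrections scatter; the error of the level itself is in neither. Here the rule by the count of molecules yields -31.1 kcal/mol and the calculation -32.3 kcal/mol: a gap of 1.2 kcal/mol, inside that rule's margin of 2.0 kcal/mol. With the class's median, -49.2 kcal/mol plus 16.9 kcal/mol, the estimate for this step, -32.3 kcal/mol, meets the computed value to the tenth; on this step the class's rule is the closer of the two.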